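What can be trusted before any number is on hand? Only the drawing. The reactant `N#C[C@@H]1N[CH:6]=[N:5][CH2:7]1` is a five-membered ring. C7 is a ring methylene carbon, bonded on one side to the imine nitrogen N5 and on the other to the ring carbon that bears the cyano group. N5 is doubly bonded to C6, and C6 carries the second ring nitrogen, which has a hydrogen of its own. In the product `N#C[C@@H]1N[CH+:6][NH:5][CH-:7]1` the former H7 sits on N5, C7 is drawn with a negative formal charge and C6 with a positive one. So C7-H7 breaks, N5-H7 forms, and the three reacting atoms make a ring of three at the transition state.

What would one guess from this alone? The forecaster reasoned that turning a neutral ring into a species with separated charges should cost a great deal of energy. It reasoned that the migrating hydrogen could not be well bonded to either neighbour while bridging them at an acute angle. From both arguments the forecaster expected a transition state that looks like the product. The forecaster pictured the bond to C7 as essentially gone there and the bond to N5 as still incomplete, so that the breaking would come before the forming. It thought that so short a path could hold no intermediate and should run as a single event. For the barrier it guessed a value from the cost of the charges and the awkward bridge.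

To test any of this, conventions have to be fixed. For the energies, what follows is electronic energy at B3LYP-D3(BJ)/def2-SVP in the gas phase wherever nothing else is named, with each barrier counted from the minimum at the reactant end of the path. For the bonds, bond orders are Wiberg bond orders in the IAO basis.

Where does H7 stand near the reactant end of the path? The calculation gives that at 4% of the stretch of the path in which the bonds change the electronic energy at B3LYP-D3(BJ)/def2-SVP in the gas phase is 35.1 kcal/mol above the minimum at the reactant end of the path, with N5-H7 at 1.55 Å (bond order 0.05), C7-H7 at 1.15 Å (0.87).

The next thing to know is where the top of the path sits. According to the calculation, the transition state lies at 60% of the stretch of the path in which the bonds change. On its position: the blind forecast that the transition state would be late holds: judged by how far the bond changes have come, the transition state is late.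

How high is that top? The calculation gives a barrier of 75.9 kcal/mol in electronic energy above the minimum at the reactant end of the path at B3LYP-D3(BJ)/def2-SVP in the gas phase. A second level on the same geometry gives a barrier of 79.6 kcal/mol in electronic energy above the minimum at the reactant end of the path at ωB97M-V/def2-TZVP//B3LYP-D3(BJ)/def2-SVP in the gas phase. On the height: the blind forecast of 55.0 kcal/mol for the barrier in electronic energy above the minimum at the reactant end of the path at B3LYP-D3(BJ)/def2-SVP in the gas phase came out 20.9 kcal/mol too low.

What about the sequence of the two bonds to H7? The calculation finds that C7-H7 is half changed at 48% of the stretch of the path in which the bonds change, and that N5-H7 is half changed at 50% of that stretch. On the sequence: the blind forecast that C7-H7 would change before N5-H7 along the path stays open: the calculation does not settle it.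

What remains to inspect is the product end of the path, with H7 and its two neighbours. There the calculation gives that at 92% of the stretch of the path in which the bonds change the electronic energy at B3LYP-D3(BJ)/def2-SVP in the gas phase is 66.7 kcal/mol above the minimum at the reactant end of the path, with N5-H7 at 1.05 Å (bond order 0.81), C7-H7 at 1.74 Å (0.07).

Does anything interrupt the transfer on the way? On the shape of the path: the blind forecast that the path would run in one stage holds: along the path the bonds change in one stage.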